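Let us begin at the reactant end of the path, where you have two separate molecules and all the bonds stand as drawn. Here is the reaction, with labels on the reacting atoms: `[CH2:5]=[S+:1][O-:4].O=C/[CH:3]=[CH:2]/C(F)(F)F>>O=C[C@H:3]1[CH2:5][S:1][O:4][C@@H:2]1C(F)(F)F`. The step drawn here, read from left to right, is a 1,3-dipolar cycloaddition of a sulfine (a thiocarbonyl oxide) to an alkene.

Take the left partner, `[CH2:5]=[S+:1][O-:4]`, and read it atom by atom. C5 is a methylene end, joined by a double bond to S1. S1 bears the formal positive charge and is joined by a single bond to O4, which bears the formal negative charge. So you have a chain of three atoms, with C5 and O4 as its two ends.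

Now the right partner, `O=C/[CH:3]=[CH:2]/C(F)(F)F`. The double bond here is C3-C2, and each of these two carbons carries one hydrogen. C3 also carries the formyl group, and C2 carries the trifluoromethyl group.

Compare both with the right side of the arrow, `O=C[C@H:3]1[CH2:5][S:1][O:4][C@@H:2]1C(F)(F)F`. Two bonds form: C5-C3 and O4-C2. C5-S1 drops to a single bond, and C3-C2 drops to a single bond. Walk from C3 through C5, S1, O4 and C2 and you are back at C3: the drawn molecule holds a ring of five atoms, with the formyl group still on C3 and the trifluoromethyl group still on C2. Neither S1 nor O4 carries a formal charge any more. The atoms to watch are C5 and O4 on one side, C3 and C2 on the other.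

The calculated path passes through a transition state that is endo, counted on the formyl group, and s-cis. Keep two conventions in mind from here on. Barriers are counted from the complex of the two partners; unless something else is named they are given in electronic energy, in the gas phase, at B3LYP-D3(BJ)/def2-SVP. The bond orders are of Wiberg's kind, in the IAO basis.

Where does the transition state lie? The transition state lies at 46% of the stretch of the path in which the bonds change. Now read C5-C3 and O4-C2 at that spot: 46% into the stretch of the path in which the bonds change, the electronic energy at B3LYP-D3(BJ)/def2-SVP in the gas phase stands at 10.0 kcal/mol above the complex of the two partners; C5-C3 is 2.36 Å long (bond order 0.31), O4-C2 is 1.96 Å long (0.43).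

How high is the climb? The calculation gives a barrier in electronic energy above the complex of the two partners at B3LYP-D3(BJ)/def2-SVP in the gas phase that comes to 10.0 kcal/mol. Beside it stands a barrier in electronic energy above the complex of the two partners at ωB97M-V/def2-TZVP//B3LYP-D3(BJ)/def2-SVP in the gas phase that comes to 17.6 kcal/mol.

Early or late, then? Judged by how far the bond changes have come, the transition state is early. Along the path the bonds change in one stage.

Then look at C5-C3 and O4-C2 once more: 77% into the stretch of the path in which the bonds change, the electronic energy at B3LYP-D3(BJ)/def2-SVP in the gas phase stands at 6.7 kcal/mol below the complex of the two partners; C5-C3 is 2.01 Å long (bond order 0.72), O4-C2 is 1.61 Å long (0.83). The point at 77% of that stretch is not the path's end: its energy stands 31.2 kcal/mol above the minimum at the product end of the path. The calculation arrives at a -37.9 kcal/mol reaction energy in electronic energy between the minima at the two ends of the path at B3LYP-D3(BJ)/def2-SVP in the gas phase. The def2-SVP basis is too small for the bonds of oxidised sulfur. On the same geometries the more reliable ωB97M-V/def2-TZVP gives this step a reaction energy of -32.9 kcal/mol.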